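`C/[CH:4]=[S+:3]/[O-:8].CC(C)(C)[C:1]#[CH:5]>>CC(C)(C)[C:1]1=[CH:5][O:8][S:3][C@@H:4]1C`

`N#CC/[CH:4]=[S+:3]/[O-:8].CC(C)(C)[C:1]#[CH:5]>>CC(C)(C)[C:1]1=[CH:5][O:8][S:3][C@@H:4]1CC#N`

Read from left to right, both reactions drawn here are of one class: each is a 1,3-dipolar cycloaddition of a sulfine (a thiocarbonyl oxide) to an alkyne.

The methyl member and the cyanomethyl member share one alkyne and one reacting core. The alkyne is terminal: C1 carries a tert-butyl group and C5 carries a hydrogen. In the sulfine, C4 is doubly bonded to S3, and S3 is bonded to O8, with a formal positive charge drawn on S3 and a formal negative charge on O8. In each reaction two bonds form, C4-C1 and O8-C5, and no bond is drawn as breaking. C4-S3 drops to a single bond. C1-C5, a triple bond in the alkyne, is a double bond in the product.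

The one group that is changed sits on C4: a methyl group in the methyl member, a cyanomethyl group in the cyanomethyl member. C4 is a reacting atom, one end of the new C4-C1 bond, so the changed group stands directly on an atom that gains a bond. In the cyanomethyl group, a methylene carbon links C4 to the cyano group.

Each product is an uncharged ring of five atoms, C1, C5, O8, S3 and C4. The tert-butyl group remains on C1, and C4 bears a hydrogen and the changed group.

Both kinds of energy are computed on one set of geometries, optimised at B3LYP-D3(BJ)/def2-SVP, with the harmonic frequencies from there; a gap is called only where it is larger than 1.0 kcal/mol; either member's barrier starts from the separated molecules; the numbers compared are barriers at B3LYP-D3(BJ)/def2-SVP in the gas phase; the zero-point-corrected energy is the electronic energy plus the zero-point energy of the harmonic vibrations.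

In electronic energy, the methyl member has a barrier of 15.1 kcal/mol and the cyanomethyl member one of 13.7 kcal/mol; the gap is 1.4 kcal/mol, and the lower barrier is the cyanomethyl member's.

The methyl member's barrier stands at 16.4 kcal/mol and the cyanomethyl member's at 14.8 kcal/mol in the zero-point-corrected energy: the two lie 1.6 kcal/mol apart, and the cyanomethyl member has the lower barrier.

From electronic energy to the zero-point-corrected energy the methyl member's barrier moves by +1.3 kcal/mol and the cyanomethyl member's by +1.1 kcal/mol; with its sign, as the cyanomethyl member's barrier less the methyl member's, the gap reads -1.4 kcal/mol and then -1.6 kcal/mol: a move of 0.2 kcal/mol.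

Over 562 counted pairs, made of 457 reactions of this class, the same change of the kind of energy moves a barrier by 1.0 kcal/mol in the median and a pair's gap by 0.1 kcal/mol, sizes without sign; eight of ten gaps move by 0.3 kcal/mol or less; the order that is called in electronic energy, in 276 pairs, stands in the zero-point-corrected energy in 256, is turned round in none and is too close to call in 20; this pair is among those counted.

Where a further pair of the class comes in, the estimate of the gap in the zero-point-corrected energy is the gap in electronic energy, to within 0.3 kcal/mol in eight cases of ten; against a gap's 0.1 kcal/mol, a barrier's own median move is 1.0 kcal/mol: twice as much or more; what is counted is what the change of the kind of energy does to a pair's gap, not the error of the harmonic treatment.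

The gap of this pair moves by 0.2 kcal/mol, which lies within the 0.3 kcal/mol that covers eight cases of ten; the cyanomethyl member has the lower barrier in electronic energy and in the zero-point-corrected energy alike: the order holds.

How often such an estimate holds was counted on some computed cases of the class; for further cases it may hold less often.

The def2-SVP basis is too small for the bonds of oxidised sulfur. On the same geometries the more reliable ωB97M-V/def2-TZVP gives electronic barriers of 25.9 kcal/mol for the methyl member and 24.6 kcal/mol for the cyanomethyl member.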